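Let us walk through this case the way somebody met it who had only the drawing in front of them. What could the forecaster see? It could see the structures, the bonds that change, the level, the medium and what was asked. What could it not see? It saw no number of the calculation, neither an energy nor a distance nor a charge. You start from the same place, the reaction as drawn: `COc1ccc(/[CH:9]=[CH:8]/[CH2:1][B:3](F)F)cc1>>COc1ccc([C@H:9]([CH:8]=[CH2:1])[B:3](F)F)cc1`

The step drawn here, read from left to right, is a 1,3-borotropic shift of an allylboron compound.

Read the left side with me. Two fluorines sit on B3, and B3 is bonded to C1, the methylene end of a three-carbon unit. C8 stands in the middle of that unit, and C9 at the far end carries the ring with the methoxy group. C8-C9 is the double bond here. Now the right side: B3 is bonded to C9, and the double bond is C1-C8. What has to change? B3-C9 forms and B3-C1 breaks, while C8-C9 drops to a single bond and C1-C8 rises to a double bond.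

What did the forecaster make of this? It reasoned that the alkene on the left was conjugated with the ring. It reasoned that the alkene on the right was terminal and isolated. The forecaster concluded that the loss of conjugation should make the step uphill. It argued that an uphill step should have a transition state leaning toward the product. The forecaster judged the transition state late. It expected both bonds to boron to be stretched there, with the forming bond the shorter of the two. And the barrier? The forecaster thought the two fluorines would donate into the empty orbital on boron and blunt its Lewis acidity. It inferred that such a weak acceptor would give a higher barrier than a dialkyl boron would. It guessed a value for the barrier and one for each of the two lengths.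

Now open the calculation. The path has a single stage.

Take the bond that breaks. In the calculation you meet a B3-C1 distance of 1.57 Å at the reactant end of the path and then a B3-C1 distance of 1.88 Å at the transition state. The forecast of 2.22 Å for B3-C1 came out 0.34 Å too long.

Now take the bond that forms. Here the calculation pairs a B3-C9 distance of 1.57 Å at the product end of the path with a B3-C9 distance of 1.80 Å at the transition state. The forecast of 2.10 Å for B3-C9 came out 0.30 Å too long.

How far has each bond come at the saddle point? You need a measure for that, and here it is: the charges are IAO charges and the bond orders are of Wiberg's kind, in the IAO basis, at B3LYP-D3(BJ)/def2-SVP. The two bonds to boron stand at a B3-C9 bond order of 0.54 at the transition state and a B3-C1 bond order of 0.49. Inside the three-carbon unit you find a C1-C8 bond order of 1.32 and a C8-C9 bond order of 1.20. Set against the ends of the path, B3-C9 has covered 57% of the way to its product bond order, and B3-C1 has covered 50% of the way to its product bond order. The two forming and breaking bonds have made 53% of their change in bond order on average, and the calculation gives a synchronicity of 0.93 at the transition state. Where on the path does that put the saddle point? The blind forecast that the transition state would be late does not hold: the saddle point is central.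

What about the charges? Start with boron, where the calculation has 0.74 e on B3 at the reactant end of the path and 0.67 e on B3 at the transition state. At the carbon that boron leaves, you find -0.43 e on C1 at the reactant end of the path and -0.36 e on C1 at the transition state. The carbon that boron reaches shows -0.14 e on C9 at the reactant end of the path and -0.22 e on C9 at the transition state.

That leaves the energies. The level is ωB97M-V/def2-TZVP//B3LYP-D3(BJ)/def2-SVP in the gas phase and the energies are given in free energy (harmonic, 1 M), unless something else is named; a barrier is counted from the minimum at the reactant end of the path. Between the two structures of the drawing, the calculation finds a reaction energy of 5.0 kcal/mol in free energy (harmonic, 1 M) between the minima at the two ends of the path at ωB97M-V/def2-TZVP//B3LYP-D3(BJ)/def2-SVP in the gas phase. And how high is the climb? Keeping the structures of the saddle point and of the minima on both sides as B3LYP-D3(BJ)/def2-SVP gave them, the barrier in free energy (harmonic, 1 M) above the minimum at the reactant end of the path in the gas phase is 34.5 kcal/mol at B3LYP-D3(BJ)/def2-SVP, 37.4 kcal/mol at B3LYP-D3(BJ)/def2-TZVP, 31.9 kcal/mol at M06-2X/def2-TZVP, 32.0 kcal/mol at ωB97X-D/def2-SVP and 33.2 kcal/mol at ωB97M-V/def2-TZVP. The blind forecast of 27.0 kcal/mol for the barrier in free energy (harmonic, 1 M) above the minimum at the reactant end of the path at ωB97M-V/def2-TZVP//B3LYP-D3(BJ)/def2-SVP in the gas phase came out 6.2 kcal/mol too low.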